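`CO/[CH:1]=[CH:9]/[CH:4]=[CH2:7].C/[CH:3]=[CH:6]/C=O`

Two new single bonds have to be made, C7-C6 and C1-C3, and nothing drawn is broken outright. The diene `CO/[CH:1]=[CH:9]/[CH:4]=[CH2:7]` carries its methoxy group on C1 and ends in the methylene carbon C7. The second molecule, `C/[CH:3]=[CH:6]/C=O`, carries a methyl group on C3 and the aldehyde group on C6. In the drawn product `CO[C@H:1]1[CH:9]=[CH:4][CH2:7][C@@H:6](C=O)[C@@H:3]1C`, C7-C4, C9-C1 and C6-C3 each drop to a single bond, while C4-C9 rises to a double bond. At the saddle point the reacting atoms form a ring of six atoms, with the diene s-cis and the approach endo.

What must be known before any barrier for this step is quoted? To begin with, where the structures come from. The saddle point and the minima on both sides were optimised at B3LYP-D3(BJ)/def2-SVP in the gas phase; every other level named below is a single point on those geometries. Next, the convention: what follows is electronic energy at B3LYP-D3(BJ)/def2-SVP in the gas phase wherever nothing else is named, with each barrier counted from the separated molecules.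

How far does the number depend on the level at which it is evaluated? Which way does each change of level push it, and by how much? Two other levels are at hand. For the one with the triple-zeta basis set, in electronic energy in the gas phase, the change from B3LYP-D3(BJ)/def2-SVP to PBE0-D3(BJ)/def2-TZVP//B3LYP-D3(BJ)/def2-SVP raises the barrier, counted from the separated molecules, by 2.0 kcal/mol. For the one that keeps the basis set of the geometry, in electronic energy in the gas phase, the change from B3LYP-D3(BJ)/def2-SVP to ωB97X-D/def2-SVP//B3LYP-D3(BJ)/def2-SVP raises the barrier, counted from the separated molecules, by 3.6 kcal/mol.

With the shifts stated, how high does the saddle point itself stand at each level? As the calculation has it, on the geometries optimised at B3LYP-D3(BJ)/def2-SVP, the saddle point's and those of the minima on both sides, the barrier in electronic energy above the separated molecules in the gas phase comes to 14.1 kcal/mol at B3LYP-D3(BJ)/def2-SVP, 16.0 kcal/mol at PBE0-D3(BJ)/def2-TZVP and 17.7 kcal/mol at ωB97X-D/def2-SVP.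

And what does the product side look like at the same three levels? At the geometry's own level the calculation gives a reaction energy in electronic energy between the separate, relaxed molecules of the two sides at B3LYP-D3(BJ)/def2-SVP in the gas phase that comes to -36.2 kcal/mol. The level with the triple-zeta basis set has a reaction energy in electronic energy between the separate, relaxed molecules of the two sides at PBE0-D3(BJ)/def2-TZVP//B3LYP-D3(BJ)/def2-SVP in the gas phase that comes to -38.3 kcal/mol. The remaining one yields a reaction energy in electronic energy between the separate, relaxed molecules of the two sides at ωB97X-D/def2-SVP//B3LYP-D3(BJ)/def2-SVP in the gas phase that comes to -44.2 kcal/mol.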